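Which way round does `CC(C)(C)C#[N+][S-]` add across the double bond of `CC1=CC1`, and how high is the barrier each way?

That is a good question, and we can take it slowly, beginning with the drawings. In `CC(C)(C)[C:6]#[N+:3][S-:7]` a tert-butyl group sits on C6, C6 is bonded to N3, and N3 is bonded to the terminal sulfur S7. The formal positive charge stands on N3 and the formal negative charge on S7. The other partner, `C[C:1]1=[CH:4]C1`, is a three-membered ring. Its double bond joins C1, which bears a methyl group, to C4, which bears one hydrogen. The third ring atom is a methylene carbon bonded to both of them.

Now lay the two molecules side by side. The ends C6 and S7 have to meet the ends C1 and C4, and there are two ways to pair them. One pairing is drawn as `CC(C)(C)[C:6]#[N+:3][S-:7].C[C:1]1=[CH:4]C1>>CC(C)(C)[C:6]1=[N:3][S:7][C@:1]2(C)C[C@H:4]12`: here C6-C4 forms and S7-C1 forms, and we call this the methyl-bearing carbon at sulfur path. The other pairing is drawn as `CC(C)(C)[C:6]#[N+:3][S-:7].C[C:1]1=[CH:4]C1>>CC(C)(C)[C:6]1=[N:3][S:7][C@H:4]2C[C@@:1]12C`: here C6-C1 forms and S7-C4 forms, and we call this the methyl-bearing carbon at carbon path. In each case C1-C4 drops to a single bond, C6-N3 drops from a triple to a double bond, and the three-membered ring stays in place. The two products are `CC(C)(C)C1=NS[C@]2(C)C[C@H]12` and `CC(C)(C)C1=NS[C@H]2C[C@@]12C`. Compare them and you will see where the methyl group ends up: on the carbon bonded to sulfur in one, and on the carbon bonded to the tert-butyl-bearing carbon in the other.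

Let us hear what a forecaster made of these structures with no result in hand. The forecaster reasoned that sulfur would be the nucleophilic end of the dipole. It reasoned that the methyl group would put the larger lobe of the empty alkene orbital on C1. That should match sulfur with C1 and leave C6 for C4. A bond from C6 to C1 would bring the tert-butyl group into contact with the methyl group, while a bond from C6 to C4 would leave the tert-butyl group facing only a hydrogen. The forecaster argued that these two effects would reinforce each other. The forecaster expected that the path with sulfur at the methyl-bearing carbon would have the lower barrier, and it expected a clear gap between the paths and no marginal one.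

One convention comes in here: energies are given in electronic energy at ωB97M-V/def2-TZVP//B3LYP-D3(BJ)/def2-SVP in the gas phase, unless something else is named, and a barrier is counted from the separated molecules. On the barriers themselves, the blind forecast that the methyl-bearing carbon at sulfur path would have the lower barrier holds: the barrier in electronic energy above the separated molecules at ωB97M-V/def2-TZVP//B3LYP-D3(BJ)/def2-SVP in the gas phase on the methyl-bearing carbon at carbon path, 8.4 kcal/mol, is higher than that on the methyl-bearing carbon at sulfur path, 5.5 kcal/mol. The blind forecast of 2.5 kcal/mol for the gap by which the methyl-bearing carbon at sulfur path would lie below the other, both barriers taken in electronic energy above the separated molecules at ωB97M-V/def2-TZVP//B3LYP-D3(BJ)/def2-SVP in the gas phase, came out 0.4 kcal/mol too small, which counts as a hit.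

Stated from the calculation alone, the barrier in electronic energy above the separated molecules at ωB97M-V/def2-TZVP//B3LYP-D3(BJ)/def2-SVP in the gas phase of the methyl-bearing carbon at carbon path lies 2.9 kcal/mol above that of the methyl-bearing carbon at sulfur path. The methyl-bearing carbon at sulfur path is favoured over the methyl-bearing carbon at carbon path, of the paths computed.

With the barriers in hand, we can go and look at the saddle points themselves. One definition is needed for that: the bond orders are of Wiberg's kind, in the IAO basis, at B3LYP-D3(BJ)/def2-SVP. How far apart are the reacting atoms, and how far has each new bond come? Begin with the pairing that joins sulfur to C1. Here the optimised structure has 2.36 Å for C6-C4 and 2.86 Å for S7-C1 at the transition state of the methyl-bearing carbon at sulfur path. In terms of bond order, C6-C4 has covered 20% of the way to its product bond order, and S7-C1 has covered 18% of the way to its product bond order. Comparing those two bonds, at the transition state of the methyl-bearing carbon at sulfur path, C6-C4 and S7-C1 are about equally far along.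

Now turn to the pairing that joins sulfur to C4. This saddle point has 2.45 Å for C6-C1 and 2.71 Å for S7-C4 at the transition state of the methyl-bearing carbon at carbon path. Measured the same way, C6-C1 has covered 19% of the way to its product bond order, and S7-C4 has covered 22% of the way to its product bond order. At the transition state of the methyl-bearing carbon at carbon path, S7-C4 and C6-C1 are about equally far along. Placing both saddle points along their paths, the transition state is early in both paths.

For a second look at the barriers, the barrier in electronic energy above the separated molecules at B3LYP-D3(BJ)/def2-SVP in the gas phase on the methyl-bearing carbon at carbon path, 3.7 kcal/mol, is higher than that on the methyl-bearing carbon at sulfur path, 1.1 kcal/mol. The remaining thing to read is the energy of the whole step, from the two molecules to the product. The reaction energy in electronic energy between the separate, relaxed molecules of the two sides at ωB97M-V/def2-TZVP//B3LYP-D3(BJ)/def2-SVP in the gas phase on the methyl-bearing carbon at carbon path, -73.2 kcal/mol, is higher than that on the methyl-bearing carbon at sulfur path, -75.7 kcal/mol.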